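Start with what the forecaster could see, and what not. It had the drawn reaction, `CO[CH2:3][CH2:1][CH:8]=O>>CO[CH:3]=[CH2:1].O=[CH2:8]`, the list of bonds that change, and the method to be used. It had no number from the calculation.

What do you read off the drawing yourself? The reactant `CO[CH2:3][CH2:1][CH:8]=O` carries a methoxy group on C3 and an aldehyde group at C8, with the methylene carbon C1 between them. H3 moves across: C3-H3 breaks and C8-H3 forms. C1-C8 breaks, so the molecule falls into two fragments, `[CH2:1]=[CH:3]OC` and `[CH2:8]=O`. C3-C1 rises to a double bond. The four reacting atoms, C8, C1, C3 and H3, close a ring of four atoms at the transition state.

How did the forecaster get from there to a barrier? The forecaster reasoned that a hydrogen passing between two carbons in so small a ring should be geometrically awkward and electronically unfavourable. It expected the methoxy group to feed electron density to C3 while H3 would leave with hydride-like character toward the carbonyl carbon. The forecaster thought that this polarisation would ease the climb, but it expected the cost of the four-centre arrangement to remain.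

And the geometry? The forecaster argued that the hydrogen transfer should be some way along by the time the carbon fragment could leave. For the breaking carbon-carbon bond it therefore expected a stretched bond that would still be partly there. The new bond to hydrogen should, to the forecaster, stand about midway in its transfer. Because both changes would be partly developed, the forecaster concluded that the transition state should be central.

Now to the calculation. The saddle point has lengths of 1.26 Å for C8-H3 and 1.77 Å for C3-H3 and 1.67 Å for C1-C8 at the transition state. You can set the carbon-carbon value beside its starting point, C1-C8 measuring 1.51 Å at the reactant end of the path. For how far each bond has come you need a convention: bond orders are Wiberg bond orders in the IAO basis and charges are IAO charges, at B3LYP-D3(BJ)/def2-SVP. On that scale, C8-H3 has covered 70% of the way to its product bond order at the transition state, and C1-C8 has covered 25% of the way to its product bond order. As for the sequence, along the path C1-C8 lags behind C8-H3.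

How high is the climb? The convention comes ahead of the number: barriers are counted from the minimum at the reactant end of the path; unless something else is named they are given in electronic energy, in the gas phase, at ωB97M-V/def2-TZVP//B3LYP-D3(BJ)/def2-SVP. The calculation gives a barrier of 71.7 kcal/mol in electronic energy above the minimum at the reactant end of the path at ωB97M-V/def2-TZVP//B3LYP-D3(BJ)/def2-SVP in the gas phase.

Take the guesses one at a time. On the energy, the blind forecast of 72.0 kcal/mol for the barrier in electronic energy above the minimum at the reactant end of the path at ωB97M-V/def2-TZVP//B3LYP-D3(BJ)/def2-SVP in the gas phase came out 0.3 kcal/mol too high, which counts as a hit. On the new bond to hydrogen, the blind forecast of 1.40 Å for C8-H3 at the transition state came out 0.14 Å too long, which counts as a hit. On the carbon-carbon bond, the forecast of 2.10 Å for C1-C8 came out 0.43 Å too long. On the place of the saddle point along the path, the blind forecast that the transition state would be central holds: the transition state is central.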